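`N#C[C:5]1=[CH:2][CH:6]=[CH:1]C1.N#C[C:9]#[C:4]C#N`

The ring to hold in mind is the one of six reacting atoms at the saddle point, C5, C2, C6, C1, C4 and C9, in this reaction: `N#C[C:5]1=[CH:2][CH:6]=[CH:1]C1.N#C[C:9]#[C:4]C#N>>N#C[C@@:5]12C[C@@H:1]([CH:6]=[CH:2]1)[C:4](C#N)=[C:9]2C#N`. As drawn, from left to right, this step is a Diels-Alder reaction with an alkyne as the dienophile.

One molecule is a cyclopentadiene: a five-membered carbon ring of C5, C2, C6, C1 and one unlabelled methylene carbon that joins C1 to C5. Its double bonds are C5-C2 and C6-C1, linked by the single bond C2-C6, and these four carbons are the diene. C5, one end of the diene, carries a cyano group and no hydrogen. C1, the other end, carries one hydrogen. The inner carbons C2 and C6 carry one hydrogen each.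

The other molecule is dicyanoacetylene. Its alkyne carbons C9 and C4 are joined by a triple bond, and each carries one cyano group.

Two bonds form in this step, C5-C9 and C1-C4, each joining an end of the diene to an alkyne carbon. No bond breaks. C2-C6 rises to a double bond. C5-C2 drops to a single bond, and C6-C1 drops to a single bond. C9-C4 drops to a double bond.

The product has a norbornadiene skeleton and three cyano groups. The methylene carbon is the one-carbon bridge between C5 and C1, and C2-C6 and C9-C4 are the two-carbon bridges, each a double bond. At the bridgeheads, C5 bears its cyano group and C1 its hydrogen, while C9 and C4 each bear a cyano group.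

Counted from the separated molecules; in this class two molecules meet at the saddle point; all at B3LYP-D3(BJ)/def2-SVP, geometries and harmonic frequencies too, as ideal gases at 298.15 K and 1 atm each. From electronic to Gibbs free energy a barrier adds three changes: zero-point energy, thermal enthalpy, and entropy times minus the temperature. 12.3 kcal/mol in electronic energy, 24.3 kcal/mol in free energy: a correction of +12.0 kcal/mol. By itself the entropy term is +11.6 kcal/mol: two molecules that moved freely are one unit at the saddle point, and that motion is now vibration. 78 reactions counted for the class: a median correction of +12.2 kcal/mol, four in five between +11.3 kcal/mol and +12.6 kcal/mol; here it lies inside that range. A margin of 0.9 kcal/mol around the electronic barrier plus 12.2 kcal/mol took in at least four in five of these reactions: keep it for a further reaction. Here: 12.3 kcal/mol plus 12.2 kcal/mol makes 24.5 kcal/mol, against 24.3 kcal/mol computed: 0.2 kcal/mol apart, inside the margin.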